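The forecaster thought of the two carbonyl groups at once. They should make the ring that carries them a strongly electron-poor reaction partner. I write the step down as drawn: `F[C:9]([CH:2]=[CH2:5])=[CH2:8].CSC1=CC(=O)[CH:4]=[CH:1]C1=O>>CSC1=CC(=O)[C@H:4]2[CH2:5][CH:2]=[C:9](F)[CH2:8][C@H:1]2C1=O`. As drawn, from left to right, this step is a Diels-Alder reaction. Partner A is `[CH2:5]=[CH:2][C:9](=[CH2:8])F`, which bears C2, C5, C8 and C9, and partner B is `CSC1=CC(=O)[CH:4]=[CH:1]C1=O`, which bears C1 and C4.

I read the structures now, one partner at a time. Partner A is a chain of four carbons, C8, C9, C2 and C5, with fluorine on C9. Partner B is a six-membered ring with two carbonyl groups and a methylthio group. C1 and C4 share a ring double bond, and each of them has a carbonyl carbon as its neighbour. I commit to what has to change. C5-C4 forms. C8-C1 forms. A new ring of six atoms closes. C2-C9 rises to a double bond. C5-C2, C9-C8 and C4-C1 each drop to a single bond.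

Back to the forecast, before I look at any result. The forecaster reasoned that the flanking carbonyl groups should lower the barrier considerably. It guessed a figure for that barrier. The forecaster judged that C8 should carry more orbital coefficient, as the end beside the fluorinated carbon. It expected C8-C1 to be slightly shorter than C5-C4 at the transition state. It guessed a figure for each of those two lengths. The forecaster expected an early transition state.

Now I open the calculation, starting with the path itself. The path runs in one stage. I need a convention before any energy. What follows is electronic energy at ωB97M-V/def2-TZVP on geometries from B3LYP-D3(BJ)/def2-SVP in the gas phase, with each barrier counted from the separated molecules, wherever nothing else is named.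

I start with the frontier orbitals. Partner A has the HOMO of partner A at -6.7 eV at B3LYP-D3(BJ)/def2-SVP and the LUMO of partner A at -1.3 eV at B3LYP-D3(BJ)/def2-SVP. Partner B has the HOMO of partner B at -6.7 eV at B3LYP-D3(BJ)/def2-SVP and the LUMO of partner B at -3.5 eV at B3LYP-D3(BJ)/def2-SVP. The gap from the HOMO of partner B to the LUMO of partner A at B3LYP-D3(BJ)/def2-SVP, 5.4 eV, is larger than the gap from the HOMO of partner A to the LUMO of partner B at B3LYP-D3(BJ)/def2-SVP, 3.1 eV.

What does bending the two molecules cost? The electronic distortion energy of partner B at B3LYP-D3(BJ)/def2-SVP in the gas phase, 9.3 kcal/mol, is smaller than that of partner A, 20.6 kcal/mol. Once bent, the two meet with an electronic interaction energy of -18.9 kcal/mol between the two distorted partners at the transition state at B3LYP-D3(BJ)/def2-SVP in the gas phase. The 20.6 kcal/mol of electronic energy to distort partner A, the 9.3 kcal/mol of electronic energy to distort partner B and the electronic interaction energy of -18.9 kcal/mol between them add up to the barrier of 11.0 kcal/mol in electronic energy above the separated molecules at B3LYP-D3(BJ)/def2-SVP in the gas phase. That bookkeeping is done, and I move to the climb that was forecast. The calculation arrives at a barrier that comes to 17.2 kcal/mol above the separated molecules, in electronic energy at ωB97M-V/def2-TZVP//B3LYP-D3(BJ)/def2-SVP in the gas phase. The blind forecast of 17.5 kcal/mol for the barrier in electronic energy above the separated molecules at ωB97M-V/def2-TZVP//B3LYP-D3(BJ)/def2-SVP in the gas phase was 0.3 kcal/mol too high, which counts as a hit. Across the whole step I note a reaction energy that comes to -45.0 kcal/mol between the separate, relaxed molecules of the two sides, in electronic energy at ωB97M-V/def2-TZVP//B3LYP-D3(BJ)/def2-SVP in the gas phase.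

I go to the saddle point itself. This transition state is exo, and its reacting atoms form a ring of six. One forming bond comes out with C5-C4 measuring 2.23 Å at the transition state. The forecast of 2.30 Å for C5-C4 was 0.07 Å too long, which counts as a hit. The other comes out with C8-C1 measuring 2.27 Å. The forecast of 2.22 Å for C8-C1 was 0.05 Å too short, which counts as a hit. I set the two side by side. C8-C1 at the transition state, 2.27 Å, is longer than C5-C4, 2.23 Å.

Lengths are done, and electrons come next. By bond order is meant the Wiberg bond order in the IAO basis, by charge the IAO charge, at B3LYP-D3(BJ)/def2-SVP. I check the partners. Partner A has given up 0.15 e of charge at the transition state, and partner B has taken up 0.15 e of charge at the transition state. Now I read the new bonds, which stand at a bond order of 0.35 for C5-C4 at the transition state and a bond order of 0.34 for C8-C1. The old framework shows a bond order of 1.51 for C5-C2, a bond order of 1.46 for C9-C8 and a bond order of 1.42 for C4-C1. The central link shows a bond order of 1.33 for C2-C9. At the transition state, C5-C4 and C8-C1 are about equally far along. The two forming bonds have made 35% of their change in bond order on average at the transition state. The blind forecast that the transition state would be early holds: this is an early transition state.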